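Student: What happens, bond by bond, when this sulfonyl azide meets vinyl acetate?

Tutor: Let us take it slowly and begin at the reactant end of the path, with the two structures in front of us. The reaction as drawn is `CS(=O)(=O)[N:6]=[N+:3]=[N-:5].CC(=O)O[CH:7]=[CH2:9]>>CC(=O)O[C@@H:7]1[N:6](S(C)(=O)=O)[N:3]=[N:5][CH2:9]1`.

Read the azide `CS(=O)(=O)[N:6]=[N+:3]=[N-:5]` from the left: a methyl group on a sulfonyl sulfur, and on that sulfur the nitrogen chain N6, N3, N5. N3 carries a formal positive charge and N5 a formal negative one. Now the alkene `CC(=O)O[CH:7]=[CH2:9]`: its double bond joins C7 and C9. C7 carries the oxygen of the acetate group, and C9 is a methylene end.

The step drawn here, read from left to right, is a 1,3-dipolar cycloaddition of an azide to an alkene.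

Match the ends of the two chains and you can see what the drawing demands. N6 has to bond to C7 and N5 has to bond to C9, so two bonds form, N6-C7 and N5-C9. Check this against the structure on the right, `CC(=O)O[C@@H:7]1[N:6](S(C)(=O)=O)[N:3]=[N:5][CH2:9]1`: N6, N3, N5, C9 and C7 make a ring of five atoms. In that ring N6 keeps the sulfonyl group, C7 keeps the acetate oxygen, and N3 and N5 are joined by a double bond. C7-C9 drops to a single bond, and N6-N3 drops to a single bond as well.

We need two conventions for the walk along the path. For the energies, energies are given in electronic energy at B3LYP-D3(BJ)/def2-SVP in the gas phase and a barrier is counted from the complex of the two partners, unless something else is named. As for the bonds, bond orders are Wiberg bond orders in the IAO basis and charges are IAO charges.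

Now look at the two pairs of atoms that carry the new bonds, N6 with C7 and N5 with C9: at 1% of the stretch of the path in which the bonds change, the electronic energy at B3LYP-D3(BJ)/def2-SVP in the gas phase is 10.7 kcal/mol above the complex of the two partners, with N6-C7 at 2.54 Å (bond order 0.05), N5-C9 at 2.59 Å (0.05).

Along the path the bonds change in one stage.

Where does the transition state lie?

The transition state lies at 41% of the stretch of the path in which the bonds change.

How high does it stand?

The calculation gives a 19.9 kcal/mol barrier in electronic energy above the complex of the two partners at B3LYP-D3(BJ)/def2-SVP in the gas phase. Beside it stands a 24.1 kcal/mol barrier in electronic energy above the complex of the two partners at ωB97M-V/def2-TZVP//B3LYP-D3(BJ)/def2-SVP in the gas phase.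

How far have the forming bonds come at that saddle point?

At the transition state the two forming bonds stand, on average, at 34% of their change in bond order; under 40% counts as early and over 60% as late, so it is early; the per cent of the stretch measures something else, the place on the way.

Return now to the pairs N6 with C7 and N5 with C9: at 41% of the stretch of the path in which the bonds change, the electronic energy at B3LYP-D3(BJ)/def2-SVP in the gas phase is 19.9 kcal/mol above the complex of the two partners, with N6-C7 at 2.22 Å (bond order 0.27), N5-C9 at 2.07 Å (0.41).

From the point at 41% of that stretch the energy has 39.8 kcal/mol yet to fall to the minimum at the product end of the path.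

The step comes with a reaction energy that comes to -19.9 kcal/mol in electronic energy between the minima at the two ends of the path at B3LYP-D3(BJ)/def2-SVP in the gas phase.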